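I start with the drawing. Here is the step: `FC(F)(F)C[C:6]#[CH:9].C1CO[BH:8]O1>>FC(F)(F)C/[CH:6]=[CH:9]/[B:8]1OCCO1`.

On the left, C6 and C9 are the two ends of a triple bond. C6 carries a methylene group, and that methylene carries a trifluoromethyl group. C9 carries one hydrogen and nothing else. The other molecule is a five-membered ring of boron, two oxygens and two carbons. In it, B8 has two oxygen neighbours and one hydrogen, H8.

Now the right side. C9 holds B8 and keeps its own hydrogen. C6 holds the former H8 and keeps its chain. That gives me the bond list. C9-B8 forms. C6-H8 forms. B8-H8 breaks. C9-C6 is drawn triple on the left and double on the right.

As drawn, from left to right, this step is a hydroboration of an alkyne by a free monomeric borane, boron and hydrogen adding to one side over four centres.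

One saddle point joins these two sides. Its barrier can be quoted as several numbers, all correct. So I ask plainly. How high is it? What does it come to at other levels on the same geometries? How far does it move with a solvent model? Where does the step end?

I fix my terms before any number. What follows is electronic energy at ωB97M-V/def2-TZVP on geometries from B3LYP-D3(BJ)/def2-SVP in the gas phase, with each barrier counted from the separated molecules, wherever nothing else is named.

The calculation finds a 35.8 kcal/mol barrier in electronic energy above the separated molecules at ωB97M-V/def2-TZVP//B3LYP-D3(BJ)/def2-SVP in the gas phase. I take that as my reference and move on.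

Next I hold the structures still and vary the level alone. One set of structures, the saddle point and the minima on both sides as optimised at B3LYP-D3(BJ)/def2-SVP, gives a barrier in electronic energy above the separated molecules in the gas phase of 33.6 kcal/mol at B3LYP-D3(BJ)/def2-SVP, 27.0 kcal/mol at PBE0-D3(BJ)/def2-SVP, 31.2 kcal/mol at PBE0-D3(BJ)/def2-TZVP, 36.0 kcal/mol at ωB97X-D/6-311+G(d,p) and 35.8 kcal/mol at ωB97M-V/def2-TZVP.

Now I compare each with the level of the geometry itself, one at a time. Going from B3LYP-D3(BJ)/def2-SVP to PBE0-D3(BJ)/def2-SVP//B3LYP-D3(BJ)/def2-SVP, in electronic energy in the gas phase, lowers the barrier, counted from the separated molecules, by 6.6 kcal/mol. I keep the same functional and take the next basis set. Going from B3LYP-D3(BJ)/def2-SVP to PBE0-D3(BJ)/def2-TZVP//B3LYP-D3(BJ)/def2-SVP, in electronic energy in the gas phase, lowers the barrier, counted from the separated molecules, by 2.4 kcal/mol. One comparison remains. Going from B3LYP-D3(BJ)/def2-SVP to ωB97X-D/6-311+G(d,p)//B3LYP-D3(BJ)/def2-SVP, in electronic energy in the gas phase, raises the barrier, counted from the separated molecules, by 2.4 kcal/mol.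

The medium comes last. I take one solvent through its two models. At B3LYP-D3(BJ)/def2-SVP, in electronic energy, a conductor-like polarizable continuum model of acetonitrile in place of the gas phase moves the barrier, counted from the separated molecules, by 0.7 kcal/mol: the two values count as about the same. Its second model comes next. At B3LYP-D3(BJ)/def2-SVP, in electronic energy, the SMD (solvation model based on density) continuum model of acetonitrile in place of the gas phase moves the barrier, counted from the separated molecules, by 0.7 kcal/mol: the two values count as about the same. I do the same for the other solvent. At B3LYP-D3(BJ)/def2-SVP, in electronic energy, a conductor-like polarizable continuum model of toluene in place of the gas phase moves the barrier, counted from the separated molecules, by 0.4 kcal/mol: the two values count as about the same. Again the second model. At B3LYP-D3(BJ)/def2-SVP, in electronic energy, the SMD (solvation model based on density) continuum model of toluene in place of the gas phase moves the barrier, counted from the separated molecules, by 0.5 kcal/mol: the two values count as about the same.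

That leaves the end of the path, with the product on the right of the drawing.

The step shows a -48.5 kcal/mol reaction energy in electronic energy between the minima at the two ends of the path at B3LYP-D3(BJ)/def2-SVP in the gas phase.

The step has a -46.5 kcal/mol reaction energy in electronic energy between the minima at the two ends of the path at ωB97M-V/def2-TZVP//B3LYP-D3(BJ)/def2-SVP in the gas phase.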